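In `CC(C)[N:2]=[N+:1]=[N-:9].FC(F)(F)OC[C:3]#[CH:7]>>CC(C)[n:2]1[n:1][n:9][cH:7][c:3]1COC(F)(F)F`, an isopropyl group sits on N2, the end of the azide that carries a substituent, and N9 at the other end bears none. On the alkyne, C3 carries the methylene group with the trifluoromethoxy group behind it, and C7 carries a hydrogen.

Which bonds are new? N2-C3 and N9-C7 are the two bonds that form, so the substituted end of the azide meets the substituted end of the alkyne. The product holds a five-membered ring, and its two groups stand on neighbouring ring atoms.

The step drawn here, read from left to right, is a 1,3-dipolar cycloaddition of an azide to an alkyne.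

What barrier should the structures lead one to expect? The forecaster reasoned that the trifluoromethoxymethyl group would pull on the alkyne through induction. It expected that pull to be small, since the group is not conjugated. The isopropyl group should act as a mild donor. The forecaster judged that the orientation with the two groups side by side would add to the barrier. It concluded that this alkyne would lack strong activation.

And the reaction energy? The forecaster argued that two new sigma bonds would more than repay the lost pi bonding. It expected a strongly exothermic step, and it thought the neighbouring groups would trim the gain slightly.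

How high is the barrier, then? The level is ωB97M-V/def2-TZVP//B3LYP-D3(BJ)/def2-SVP in the gas phase, the energies are given in electronic energy and a barrier is counted from the separated molecules, unless something else is named. The step faces a 16.6 kcal/mol barrier above the separated molecules, in electronic energy at ωB97M-V/def2-TZVP//B3LYP-D3(BJ)/def2-SVP in the gas phase. For this climb, the blind forecast of 27.0 kcal/mol for the barrier in electronic energy above the separated molecules at ωB97M-V/def2-TZVP//B3LYP-D3(BJ)/def2-SVP in the gas phase turned out 10.4 kcal/mol too high.

What becomes of that number when the kind of energy changes? Zero-point energy brings a 17.6 kcal/mol barrier above the separated molecules, in electronic energy with zero-point energy at ωB97M-V/def2-TZVP//B3LYP-D3(BJ)/def2-SVP in the gas phase. Enthalpy gives a 17.1 kcal/mol barrier above the separated molecules, in enthalpy at ωB97M-V/def2-TZVP//B3LYP-D3(BJ)/def2-SVP in the gas phase. Free energy then brings a 30.5 kcal/mol barrier above the separated molecules, in free energy (harmonic, 1 atm) at ωB97M-V/def2-TZVP//B3LYP-D3(BJ)/def2-SVP in the gas phase. The treatment of low modes leads to a 31.3 kcal/mol barrier above the separated molecules, in free energy (low modes after Grimme, 1 atm) at ωB97M-V/def2-TZVP//B3LYP-D3(BJ)/def2-SVP in the gas phase.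

The standard state of a free energy for dissolved species is the reference concentration to which every species is referred. The harmonic treatment there yields a 28.6 kcal/mol barrier above the separated molecules, in free energy (harmonic, 1 M) at ωB97M-V/def2-TZVP//B3LYP-D3(BJ)/def2-SVP in the gas phase. The low-mode treatment there yields a 29.4 kcal/mol barrier above the separated molecules, in free energy (low modes after Grimme, 1 M) at ωB97M-V/def2-TZVP//B3LYP-D3(BJ)/def2-SVP in the gas phase.

What does the level of theory do on the same geometries? The barrier in electronic energy above the separated molecules in the gas phase, always with the saddle point and the minima on both sides as optimised at B3LYP-D3(BJ)/def2-SVP, comes to 9.6 kcal/mol at B3LYP-D3(BJ)/def2-SVP, 15.9 kcal/mol at B3LYP/6-31G(d), 9.5 kcal/mol at PBE0-D3(BJ)/def2-SVP, 14.4 kcal/mol at PBE0-D3(BJ)/def2-TZVP and 16.6 kcal/mol at ωB97M-V/def2-TZVP. Taking the shifts one at a time, going from B3LYP-D3(BJ)/def2-SVP to B3LYP/6-31G(d)//B3LYP-D3(BJ)/def2-SVP, in electronic energy in the gas phase, raises the barrier, counted from the separated molecules, by 6.3 kcal/mol. Likewise, going from B3LYP-D3(BJ)/def2-SVP to PBE0-D3(BJ)/def2-SVP//B3LYP-D3(BJ)/def2-SVP, in electronic energy in the gas phase, moves the barrier, counted from the separated molecules, by 0.1 kcal/mol: the two values count as about the same. Finally, going from B3LYP-D3(BJ)/def2-SVP to PBE0-D3(BJ)/def2-TZVP//B3LYP-D3(BJ)/def2-SVP, in electronic energy in the gas phase, raises the barrier, counted from the separated molecules, by 4.8 kcal/mol.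

Where does the step lead? The path ends with a -71.8 kcal/mol reaction energy between the minima at the two ends of the path, in electronic energy at ωB97M-V/def2-TZVP//B3LYP-D3(BJ)/def2-SVP in the gas phase. The optimisation gives a -70.4 kcal/mol reaction energy between the minima at the two ends of the path, in electronic energy at B3LYP-D3(BJ)/def2-SVP in the gas phase. The two sides apart show a -77.8 kcal/mol reaction energy between the separate, relaxed molecules of the two sides, in electronic energy at ωB97M-V/def2-TZVP//B3LYP-D3(BJ)/def2-SVP in the gas phase. The blind forecast of -56.0 kcal/mol for the reaction energy in electronic energy between the separate, relaxed molecules of the two sides at ωB97M-V/def2-TZVP//B3LYP-D3(BJ)/def2-SVP in the gas phase turned out 21.8 kcal/mol too high.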